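`O=[C:6]1[O:4][C@H:8]2C[C@@H:5]12`

Student: What does it do to the loss of carbon dioxide from this bicyclic lactone if the hydrogen on C8 is replaced by a methyl group?

Tutor: Begin with the bonds. In `O=[C:6]1[O:4][C@H:8]2C[C@@H:5]12` the four reacting atoms C5, C6, O4 and C8 make up the lactone ring. C6-C5 breaks and O4-C8 breaks. C8-C5 rises to a double bond, and C6-O4 rises to a double bond. What leaves is `O=C=O`, and what remains is the three-membered ring `C1=CC1`. The whole step reads `O=[C:6]1[O:4][C@H:8]2C[C@@H:5]12>>C1[CH:8]=[CH:5]1.O=[C:6]=[O:4]`.

The second lactone, `C[C@:8]12C[C@H:5]1[C:6](=O)[O:4]2`, carries a methyl group on C8 where the parent has hydrogen, and the ring product is `C[C:8]1=[CH:5]C1`. C8 is itself a reacting atom: it gives up its bond to O4. How high is each barrier? How far has each breaking bond come at the top? What charge sits on the reacting atoms there?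

For the energies, the level is ωB97M-V/def2-TZVP//B3LYP-D3(BJ)/def2-SVP in the gas phase and the energies are given in electronic energy, unless something else is named; a barrier is counted from the minimum at the reactant end of the path. The calculation gives that from the hydrogen member to the methyl member the barrier in electronic energy above the minimum at the reactant end of the path at ωB97M-V/def2-TZVP//B3LYP-D3(BJ)/def2-SVP in the gas phase goes down by 4.9 kcal/mol, from 54.7 kcal/mol to 49.8 kcal/mol.

Now the two transition states; bond orders are Wiberg bond orders in the IAO basis and charges are IAO charges, at B3LYP-D3(BJ)/def2-SVP. The methyl group stands on C8. The bond from C8 to oxygen is the one to ask about at the start. According to the calculation, the share of its change in bond order that C8-O4 has made at the transition state of the methyl member, 83%, is larger than the share of its change in bond order that O4-C8 has made at the transition state of the hydrogen member, 77%. For the carbon-carbon bond on the other side of the ring, the calculation finds that the share of its change in bond order that C6-C5 has made at the transition state of the hydrogen member, 49%, is larger than the share of its change in bond order that C5-C6 has made at the transition state of the methyl member, 39%. Within each member, at the transition state of the hydrogen member, C6-C5 is less advanced than O4-C8, and at the transition state of the methyl member, C5-C6 is less advanced than C8-O4. As to the position along the path, the calculation finds that the transition state is late in both members.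

Next the charges, beginning at the substituted carbon. The calculation gives that the charge on C8 at the transition state of the methyl member, 0.26 e, is more positive than that at the transition state of the hydrogen member, 0.09 e. At the other ring carbon, it gives that the charge on C5 at the transition state of the hydrogen member, -0.24 e, and that at the transition state of the methyl member, -0.23 e, are about the same. On the departing oxygen, it gives that the charge on O4 at the transition state of the hydrogen member, -0.49 e, is more positive than that at the transition state of the methyl member, -0.54 e.

Where does each step end? By the calculation, the reaction energy in electronic energy between the minima at the two ends of the path at ωB97M-V/def2-TZVP//B3LYP-D3(BJ)/def2-SVP in the gas phase for the hydrogen member, 5.2 kcal/mol, and that for the methyl member, 5.3 kcal/mol, are about the same.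

Which charge at the transition state goes with the lower barrier in this pair?

In this pair the lower barrier in electronic energy above the minimum at the reactant end of the path at ωB97M-V/def2-TZVP//B3LYP-D3(BJ)/def2-SVP in the gas phase goes with the more negative charge on O4 at the transition state.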